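At the reactant end of the path no bond has started to change, and the two partners stand as drawn: `C[N+:2](=[CH2:3])[N-:5]C(=O)C(F)(F)F.Fc1c(F)c(F)c([C:6]#[CH:4])c(F)c1F>>C[N:2]1[CH2:3][CH:4]=[C:6](c2c(F)c(F)c(F)c(F)c2F)[N:5]1C(=O)C(F)(F)F`. As drawn, from left to right, this step is a 1,3-dipolar cycloaddition of an azomethine imine to an alkyne. One partner holds three atoms in a row: C3, a methylene carbon, is double-bonded to N2; N2 bears a methyl group and the formal positive charge; and N5, singly bonded to N2, bears the formal negative charge and a trifluoroacetyl group. The other partner is a terminal alkyne: C4 carries the hydrogen, C6 carries the pentafluorophenyl ring, and C4-C6 is drawn as a triple bond. The labels on the right-hand side of the arrow show the new connections. C3 is joined to C4 and N5 to C6, so two bonds form, C3-C4 and N5-C6. The two ends of the three-atom row, C3 and N5, each take one carbon of the alkyne. C3-N2 drops to a single bond, and C4-C6 is drawn double on the right-hand side. The formal charges on N2 and N5 are gone there. The drawn product is a five-membered ring with two adjacent nitrogen atoms, and the trifluoroacetyl group and the pentafluorophenyl ring stand on neighbouring ring atoms. Three things remain open: where the transition state lies, how high the barrier stands, and how the two new bonds share the work.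

The setting, unless another is named: electronic energy, B3LYP-D3(BJ)/def2-SVP, the gas phase, with a barrier measured from the complex of the two partners. The charges are IAO charges and the bond orders are of Wiberg's kind, in the IAO basis.

Where on the path does the transition state lie? The transition state is reached at 21% of the stretch of the path in which the bonds change. For the pairs C3-C4 and N5-C6, the two bonds to watch, 21% into the stretch of the path in which the bonds change, the electronic energy at B3LYP-D3(BJ)/def2-SVP in the gas phase stands at 11.7 kcal/mol above the complex of the two partners; C3-C4 is 2.03 Å long (bond order 0.42), N5-C6 is 2.74 Å long (0.11). How high is the barrier? In the calculation, the climb comes out as a barrier of 11.7 kcal/mol at B3LYP-D3(BJ)/def2-SVP in the gas phase, in electronic energy, above the complex of the two partners. Beside it stands a barrier of 16.7 kcal/mol at ωB97M-V/def2-TZVP//B3LYP-D3(BJ)/def2-SVP in the gas phase, in electronic energy, above the complex of the two partners.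

How far have the two forming bonds come at the transition state? The two forming bonds have made 26% of their change in bond order at the transition state, on average: by that measure (under 40% early, over 60% late) it is early; where it lies on the way, in per cent of the stretch, is another measure. Which of the two has come further there? At the transition state, C3-C4 is further along than N5-C6. And do they change together or one after the other? Along the path N5-C6 lags behind C3-C4. C3-C4 reaches half of its change at 24% of the stretch of the path in which the bonds change, and N5-C6 reaches half of its change at 63% of that stretch. The path has a single stage.

For N5 and C6, with C3 and C4 beside them, 98% into the stretch of the path in which the bonds change, the electronic energy at B3LYP-D3(BJ)/def2-SVP in the gas phase stands at 29.2 kcal/mol below the complex of the two partners; C3-C4 is 1.52 Å long (bond order 1.01), N5-C6 is 1.49 Å long (0.93). From the point at 98% of that stretch the energy has 15.4 kcal/mol yet to fall to the minimum at the product end of the path. The calculation gives a -44.6 kcal/mol reaction energy at B3LYP-D3(BJ)/def2-SVP in the gas phase, in electronic energy, between the minima at the two ends of the path.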